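Given `C[N:1](C)Cc1ccoc1.C=C[CH2:9][Cl:2]>>C=C[CH2:9][N+:1](C)(C)Cc1ccoc1.[Cl-:2]`, the forecaster thought that N1 should be a good attacking atom, since its two methyl groups should cost little on the way in. As drawn, from left to right, this step is a Menshutkin reaction (an amine with an alkyl halide). Partner A is `C[N:1](C)Cc1ccoc1`, which bears N1, and partner B is `C=C[CH2:9][Cl:2]`, which bears Cl2 and C9.

Partner A carries a furan ring, joined through a methylene group to a nitrogen that also bears two methyl groups. In partner B, C9 stands between a vinyl group and Cl2. As drawn, N1-C9 forms and C9-Cl2 breaks, and the product is a cation beside a free chloride.

The forecaster judged that the furan ring should draw on the nitrogen only weakly. It reasoned that the vinyl group next to C9 should help that carbon at the transition state and bring the barrier below that of a plain saturated chloride. Chloride was expected to leave readily enough. The forecaster argued that a polar medium should ease the separation of charge as well. From these points the forecaster guessed a single figure for the climb from the complex of the two partners.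

The lengths were reasoned from the product. The forecaster expected C9-Cl2 to stretch markedly, since the new carbon-nitrogen bond should end up shorter than the bond being broken. N1-C9 should still be clearly longer at the transition state than in the product. The forecaster assumed that the medium would pull the transition state toward symmetry, and it concluded that the transition state would be central.

Now the calculation. The level is ωB97M-V/def2-TZVP//B3LYP-D3(BJ)/ma-def2-SVP (with p functions on hydrogen) in a conductor-like polarizable continuum model of acetonitrile and the energies are given in electronic energy, unless something else is named; a barrier is counted from the complex of the two partners; the geometries were optimised in that medium too. By bond order is meant the Wiberg bond order in the IAO basis, by charge the IAO charge, at B3LYP-D3(BJ)/ma-def2-SVP (with p functions on hydrogen).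

What do the two partners offer each other as they meet? The calculation places the HOMO of partner A at -6.0 eV at B3LYP-D3(BJ)/ma-def2-SVP (with p functions on hydrogen) and the LUMO of partner B at -1.0 eV at B3LYP-D3(BJ)/ma-def2-SVP (with p functions on hydrogen). The gap from the HOMO of partner A to the LUMO of partner B at B3LYP-D3(BJ)/ma-def2-SVP (with p functions on hydrogen), 5.0 eV, is smaller than the gap from the HOMO of partner B to the LUMO of partner A at B3LYP-D3(BJ)/ma-def2-SVP (with p functions on hydrogen), 7.4 eV.

The path runs in one stage, through a saddle point with a single imaginary frequency of 355i cm-1.

Take the bond that goes. The start of the path has a C9-Cl2 distance of 1.86 Å at the reactant end of the path, and the optimised saddle point has a C9-Cl2 distance of 2.28 Å at the transition state. The forecast of 2.35 Å for C9-Cl2 came out 0.07 Å too long, which counts as a hit.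

Now the new bond. The far end of the path shows an N1-C9 distance of 1.53 Å at the product end of the path, and the saddle point holds an N1-C9 distance of 2.41 Å at the transition state. The forecast of 2.15 Å for N1-C9 came out 0.26 Å too short.

How far have the two bonds come at that point? The structure carries an N1-C9 bond order of 0.21 beside a C9-Cl2 bond order of 0.49. N1-C9 has made 22% of its change in bond order, and C9-Cl2 has made 46% of its change in bond order. On average the two forming and breaking bonds stand at 34% of their change in bond order. The blind forecast that the transition state would be central does not hold: the transition state is early.

The charges tell the same structure from another side. The leaving atom has -0.21 e on Cl2 at the reactant end of the path and -0.58 e on Cl2 at the transition state. The attacking atom has -0.24 e on N1 at the reactant end of the path and -0.16 e on N1 at the transition state. Counted over whole molecules, partner A has given up 0.21 e of charge at the transition state, and partner B has taken up 0.21 e of charge at the transition state.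

That leaves the energies. Between the two ends of the path lies a -23.3 kcal/mol reaction energy in electronic energy between the minima at the two ends of the path at ωB97M-V/def2-TZVP//B3LYP-D3(BJ)/ma-def2-SVP (with p functions on hydrogen) in a conductor-like polarizable continuum model of acetonitrile.

Next comes the price of reaching the saddle point shape, split by partner. The 0.6 kcal/mol of electronic energy to distort partner A, the 12.2 kcal/mol of electronic energy to distort partner B and the electronic interaction energy of -10.0 kcal/mol between them add up to the barrier of 2.8 kcal/mol in electronic energy above the separated molecules at B3LYP-D3(BJ)/ma-def2-SVP (with p functions on hydrogen) in a conductor-like polarizable continuum model of acetonitrile.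

The climb that matters for the step comes out as a 13.4 kcal/mol barrier in electronic energy above the complex of the two partners at ωB97M-V/def2-TZVP//B3LYP-D3(BJ)/ma-def2-SVP (with p functions on hydrogen) in a conductor-like polarizable continuum model of acetonitrile. The blind forecast of 21.0 kcal/mol for the barrier in electronic energy above the complex of the two partners at ωB97M-V/def2-TZVP//B3LYP-D3(BJ)/ma-def2-SVP (with p functions on hydrogen) in a conductor-like polarizable continuum model of acetonitrile came out 7.6 kcal/mol too high.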